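How high is the barrier when the bond between a pair of substituted benzene rings serves as the axis of motion, and does the answer change from compound to compound? The drawings supply the starting point: `[c:1]1(O)[c:4]([cH:5]c(cc1)O)-[c:3]1[c:7](c(c(-c2ccccc2)c[c:9]1[OH:2])O)[O:6]C`, molecule A, and `c1c(C(/C=C/c2[cH:16][c:11]([c:13]([OH:12])cc2)-[c:14]2[cH:18]c(C(=O)/C=C/c3ccc(O)cc3)c(c[c:10]2[OH:15])O)=O)cccc1`, molecule B. Each shows the passage of two joined aromatic rings through a common plane. Alike in both drawings is the moving part itself: a carbon-carbon bond joins a pair of benzene rings, and each ring atom of that bond has a pair of ring neighbours, the flanking carbons, whose groups must slide past those of the opposite ring. A neural network potential named OrbMol v2 produced both energies and geometries. What differs at the moving part is the set of groups on those flanking carbons, and the drawings give it directly. Around C3-C4 of molecule A, C7 bears a methoxy group, C9 bears a hydroxy group, C1 bears a hydroxy group and C5 bears a hydrogen. Around C11-C14 of molecule B, C13 bears a hydroxy group, C16 bears a hydrogen, C10 bears a hydroxy group and C18 bears a hydrogen. Molecule A alone carries oxygen on both flanks of a ring, whereas every ring of molecule B, like the ring of C4, pairs oxygen with hydrogen. Passing the rings through the common plane sets these groups against each other in fixed partners. In the flat form of molecule A C7 lines up with C5, and C9 with C1. The twist of one ring against the other of molecule A moves from about 55° through 2° at the transition state to about 60°. The oxygen of the methoxy group on C7 is the atom O6, and the hydrogen on C5 is H5. Where C7 of molecule A passes C5, the nearest approach is O6···H5 at 1.88 Å. C9-O2 of molecule A turns as well on the way. Gas-phase electronic energy is meant, measured from the starting minimum. This passage carries a barrier of 19.0 kcal/mol for molecule A. A single starting conformer stands behind each barrier. The step of molecule A ends 4.3 kcal/mol above its start. The potential approximates ωB97M-V with def2-TZVPD. Molecule B takes the same kind of path with a different set of partners. In the flat form of molecule B C13 lines up with C18, and C16 with C10. The twist about C11-C14 of molecule B is about 50° at the start, 0° in the transition state and about 50° at the end. The dihedral angle C13-C11-C14-C10 of molecule B measures 180° in the transition structure. C11-C14 of molecule B moves from 1.49 Å through 1.50 Å at the transition state to 1.49 Å. The angle C11-C14-C10 of molecule B is 122° at the start, 125° in the transition structure and 122° at the end. In molecule B the hydroxy oxygen on C13 is O12, the hydrogen on C18 is H18, the hydrogen on C16 is H16 and the hydroxy oxygen on C10 is O15. At the saddle point, where C13 of molecule B meets C18, O12···H18 is down to 1.94 Å. Where C16 of molecule B passes C10, H16···O15 closes to 1.96 Å in the transition state. The same passage in this compound carries a 6.8 kcal/mol barrier for molecule B. A single transition state was found per molecule, and others may exist. The end minus the start of molecule B comes to 0.1 kcal/mol, and the two count as level. The barrier of molecule A is 12.2 kcal/mol higher than that of molecule B. Both drawings carry further groups away from the axis: molecule A has a phenyl substituent on the ring of C3, and molecule B has an unsaturated ketone chain on each ring. These molecules differ in more than the groups beside the axis.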